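`CC(=O)O[C:3]1=[C:9](C)[CH2:5][O:8][C:2](=O)[CH2:1]1>>CC(=O)O[C:3]([C:9](C)=[CH2:5])=[CH2:1].O=[C:2]=[O:8]`

`C[C:9]1=[C:3](c2ccc(Br)cc2)[CH2:1][C:2](=O)[O:8][CH2:5]1>>C[C:9]([C:3](c1ccc(Br)cc1)=[CH2:1])=[CH2:5].O=[C:2]=[O:8]`

The two reactions drawn here belong to one class: read from left to right, each is a retro-hetero-Diels-Alder loss of carbon dioxide from a 3,6-dihydro-2-pyranone to a diene.

Same in both: a six-membered ring holding one oxygen, one ester carbonyl and one carbon-carbon double bond, with a methyl group on one end of that double bond. Walking the ring by labels: C1 is a methylene, C2 the carbonyl carbon, O8 the ring oxygen, C5 a second methylene, then C9, which bears the methyl, and C3, which is bonded to C1. C3 and C9 are the two ends of the ring double bond.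

Bonds, once for both: C1-C2 breaks and C5-O8 breaks, and nothing forms between atoms that were apart. The other ring bonds change order as drawn. C1-C3 rises to a double bond, C9-C5 rises to a double bond, C3-C9 drops to a single bond, and O8-C2 rises to a double bond.

The one change sits on C3. The acetoxy member has an acetoxy group there, tied through its ester oxygen; the 4-bromophenyl member has a 4-bromophenyl group there, tied through a ring carbon, with the bromine para to that carbon. C3 lies on neither broken bond; it stands right next to C1, one end of the broken C1-C2 bond.

Each reaction gives carbon dioxide, made of C2, O8 and the carbonyl oxygen, and an open-chain diene with the chain C1, C3, C9, C5: methylene ends at C1 and C5, the methyl still on C9, and the member's group still on C3.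

The zero of both barriers is the reactant at its lowest located minimum; electronic energy and the gas phase hold for every barrier here; both levels are asked on one set of geometries, optimised at B3LYP-D3(BJ)/def2-SVP; two barriers that lie 1.0 kcal/mol or less apart count as too close to call.

The acetoxy member's barrier stands at 39.4 kcal/mol and the 4-bromophenyl member's at 38.1 kcal/mol at B3LYP-D3(BJ)/def2-SVP: the two lie 1.3 kcal/mol apart, and the 4-bromophenyl member has the lower barrier.

For the acetoxy member the barrier at ωB97M-V/def2-TZVP is 44.5 kcal/mol, for the 4-bromophenyl member it is 44.2 kcal/mol; with 0.3 kcal/mol between the two, the barriers are too close to call.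

From B3LYP-D3(BJ)/def2-SVP to ωB97M-V/def2-TZVP the acetoxy member's barrier moves by +5.1 kcal/mol and the 4-bromophenyl member's by +6.1 kcal/mol; the gap between the two, counted as the 4-bromophenyl member's barrier less the acetoxy member's, changes from -1.3 kcal/mol to -0.3 kcal/mol, by 1.0 kcal/mol.

For the 387 pairs counted in this class, which 306 reactions make up, a single barrier moves by a median of 5.7 kcal/mol, the gap of a pair by a median of 0.6 kcal/mol, signs left aside; eight of ten gaps keep within 1.3 kcal/mol; where the gap is called at B3LYP-D3(BJ)/def2-SVP, in 267 pairs, the order holds at ωB97M-V/def2-TZVP in 226, turns in none and is too close to call in 41; the count holds this pair too.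

Should a further pair of this class come up, the gap at B3LYP-D3(BJ)/def2-SVP stands for the gap at ωB97M-V/def2-TZVP, give or take 1.3 kcal/mol in eight cases of ten; a barrier by itself moves by 5.7 kcal/mol in the median, at least twice as far as a gap (0.6 kcal/mol); the 1.3 kcal/mol comes from the spread of the gaps' moves and holds nothing of the error of either level.

This pair's gap moves by 1.0 kcal/mol, within the 1.3 kcal/mol that eight of ten keep; the pair's order, called at B3LYP-D3(BJ)/def2-SVP, comes too close to call at ωB97M-V/def2-TZVP.

How often such an estimate holds was counted on some computed cases of the class; for further cases it may hold less often.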